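Question: what happens to the atoms in `CO[C@H:1]1[C:4](=O)[CH:8]=[C:3]1OC(C)(C)C>>CO/[CH:1]=[C:3](\OC(C)(C)C)[CH:8]=[C:4]=O`, and what is the reaction energy of that change?

In the reactant a methoxy group sits on C1, the one stereocentre drawn, and a tert-butoxy group sits on C3, while C4 is the carbonyl carbon. The step drawn here, read from left to right, is an electrocyclic ring opening of a cyclobutenone to a vinylketene.

The reactant is a four-membered carbon ring that holds a ketone and one ring double bond. The product is an open chain with no ring at all, and it has a ketene end and an enol-ether double bond carrying an oxygen group on each of its carbons.

The bond that is gone is C4-C1, between the carbonyl carbon and the carbon that bears the methoxy group. No new bond joins two atoms that were apart in the reactant. The change on the product side lies in the bond orders as drawn. C3-C1 rises to a double bond, and C8-C3 drops to a single bond. C4-C8 rises to a double bond, which gives C4 two double bonds, one to C8 and one to its oxygen. C1 is no longer a stereocentre in the product: it is now a doubly bonded carbon with one hydrogen. The new C3-C1 double bond is drawn with its methoxy and tert-butoxy oxygens on the same side.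

Energies, geometries and harmonic frequencies alike come from B3LYP-D3(BJ)/def2-SVP, gas phase; the two reaction energies told here are taken between the reactant and the product, each at its lowest located minimum, as the product side's energy less the reactant side's; in this class one molecule becomes another; 298.15 K, every species an ideal gas at 1 atm. In electronic energy the reaction energy is 5.3 kcal/mol, in free energy 2.1 kcal/mol: this step's correction comes to -3.2 kcal/mol. Of this correction -1.0 kcal/mol is zero-point energy and thermal enthalpy and -2.2 kcal/mol the entropy term. Leaving the class aside and counting all 14,077 computed steps in which one molecule becomes another, none larger than 26 non-hydrogen atoms, 0.0 kcal/mol is the median correction, and from -1.7 kcal/mol to +2.8 kcal/mol lie four in five; without a class to go by, the estimate is the electronic reaction energy itself, give or take 2.8 kcal/mol. Within the class, over 919 counted steps, the correction has its median at -1.8 kcal/mol; -2.7 kcal/mol to -0.9 kcal/mol holds four of five; the step told here stands under that range. To estimate the reaction energy in free energy of a further step of this class, take 1.8 kcal/mol off its electronic reaction energy and allow 0.9 kcal/mol, as far as that range reaches from the median; it is the correction's spread that the margin measures: how accurate the reaction energy is at this level is another matter. On this step the coarser rule adds nothing: 5.3 kcal/mol against 2.1 kcal/mol computed, 3.2 kcal/mol apart, outside the coarser rule's margin of 2.8 kcal/mol. By the class's rule the estimate is 5.3 kcal/mol less 1.8 kcal/mol, or 3.5 kcal/mol: a gap of 1.4 kcal/mol to the computed 2.1 kcal/mol, outside that rule's margin of 0.9 kcal/mol; here the class's rule comes nearer.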